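`FC(F)[C:2]#[N+:6][S-:8].C[C:9](C)=[CH:1]c1ccco1`

Which bonds have to be made and which broken among C2, N6, S8, C1 and C9? Read them off the reaction as drawn: `FC(F)[C:2]#[N+:6][S-:8].C[C:9](C)=[CH:1]c1ccco1>>C[C:9]1(C)[C:2](C(F)F)=[N:6][S:8][C@H:1]1c1ccco1`. As drawn, from left to right, this step is a 1,3-dipolar cycloaddition of a nitrile sulfide to an alkene.

Two bonds have to be made, C2-C9 and S8-C1. You can find both by looking for atoms that stand apart on the left and joined on the right. And the bonds to break? No pair of atoms comes apart entirely here. Instead, C9-C1 drops to a single bond, and C2-N6, drawn as a triple bond on the left, is drawn as a double bond on the right.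

Now take the molecules one at a time. What is the first partner? It is `FC(F)[C:2]#[N+:6][S-:8]`, the nitrile sulfide, a chain of carbon, nitrogen and sulfur. C2 carries a difluoromethyl group, N6 has a formal positive charge, and S8, at the end of the chain, has a formal negative charge. The second partner is `C[C:9](C)=[CH:1]c1ccco1`, an alkene with a furan ring at one end. C9 carries two methyl groups. C1 carries one hydrogen and the furan ring, joined through the ring carbon next to the oxygen.

What stands on the right? It is `C[C:9]1(C)[C:2](C(F)F)=[N:6][S:8][C@H:1]1c1ccco1`, a single molecule with a five-membered ring of one sulfur, one nitrogen and three carbons. N6 and S8 carry no formal charge there. C9 has four carbon neighbours: the two methyl carbons, C2 and C1. C1 is a stereocentre, drawn with one definite configuration.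

The geometries come from B3LYP-D3(BJ)/def2-SVP and stay the same at both levels; the comparison is of electronic energies in the gas phase; a reaction energy is the difference between the separate, relaxed molecules of the two sides. From B3LYP/def2-SVP to B3LYP-D3(BJ)/def2-SVP this step's reaction energy goes from -36.3 kcal/mol to -48.0 kcal/mol; that is a shift of -11.7 kcal/mol. Over 792 counted steps of this class, the shift has its median at -10.1 kcal/mol; -11.9 kcal/mol to -8.1 kcal/mol holds eight of ten; among those counted, this step lies inside that span. For a further step of this class, the reaction energy at B3LYP-D3(BJ)/def2-SVP is estimated as the one at B3LYP/def2-SVP less 10.1 kcal/mol; 2.0 kcal/mol is the margin, that span's farthest reach from its median; what the margin covers is the shift's spread among the counted steps, not the error of either level. Worked on this step, -36.3 kcal/mol less 10.1 kcal/mol makes -46.4 kcal/mol; the value computed at B3LYP-D3(BJ)/def2-SVP is -48.0 kcal/mol; the difference, 1.6 kcal/mol, is inside the margin. With the geometries unchanged, a better level, ωB97M-V/def2-TZVP, gives this step a reaction energy of -57.8 kcal/mol.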